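`CN1[CH2:8][CH:1]=[C:7](c2cccc(F)c2)[CH2:3]1`

Three bonds are the ones to settle on this drawing, H8-H3, H8-C8 and C3-H3: `CN1[CH2:8][CH:1]=[C:7](c2cccc(F)c2)[CH2:3]1>>Cn1[cH:8][cH:1][c:7](-c2cccc(F)c2)[cH:3]1.[H][H]`. As drawn, from left to right, this step is a loss of dihydrogen from a five-membered ring (a 1,4-elimination across the ring).

On the left stands one molecule, `CN1[CH2:8][CH:1]=[C:7](c2cccc(F)c2)[CH2:3]1`. Its ring is built from a nitrogen and four carbons, in the order C8, C1, C7, C3, with a methyl group on the nitrogen and a double bond between C1 and C7. A phenyl ring hangs on C7, and that phenyl ring has a fluorine at its meta position. C8 and C3 are the two carbons bonded to the nitrogen, and each holds two hydrogens, H8 being one of the pair on C8 and H3 one of the pair on C3. C8 is joined to C1, which holds one hydrogen, while C3 is joined to C7, which holds the fluorophenyl ring.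

On the right stand two molecules: the pyrrole `Cn1[cH:8][cH:1][c:7](-c2cccc(F)c2)[cH:3]1` and dihydrogen `[H][H]`. H8-C8 breaks and C3-H3 breaks, which leaves one hydrogen on each of those carbons. H8-H3 is the new bond, the one in dihydrogen. Inside the ring, C8-C1 rises to a double bond, C7-C3 rises to a double bond, and C1-C7 drops to a single bond.

By reaction energy is meant the difference between the separate, relaxed molecules of the two sides; electronic energies in the gas phase are used throughout; the two levels differ in how the energy is computed, not in the structures: the geometries are those of B3LYP-D3(BJ)/def2-SVP. For this step the calculation gives a reaction energy of 2.6 kcal/mol at B3LYP/def2-SVP and of 4.5 kcal/mol at B3LYP-D3(BJ)/def2-SVP: a shift of +1.9 kcal/mol. In this class, with 210 steps counted, the shift has a median of +1.7 kcal/mol, eight of ten from +1.4 kcal/mol to +2.1 kcal/mol; this step, one of those counted, lies inside that span. For a further step in this class, the estimate of the reaction energy at B3LYP-D3(BJ)/def2-SVP is the value at B3LYP/def2-SVP plus 1.7 kcal/mol; 0.4 kcal/mol is the margin, that span's farthest reach from its median; the margin tells how well the one level can stand in for the other in this class, not how accurate either is. Applied to this step, the rule turns 2.6 kcal/mol into 4.3 kcal/mol (plus 1.7 kcal/mol), where B3LYP-D3(BJ)/def2-SVP gives 4.5 kcal/mol, a gap of 0.2 kcal/mol, inside the margin.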